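Student: What happens, bond by bond, when these two molecules react?

Tutor: Let us begin with the drawing and read it slowly, with the labels in view: `C[C:5](C)=[S+:4][O-:2].O=[N+]([O-])c1ccc([C:3]#[CH:1])cc1>>C[C:5]1(C)[S:4][O:2][CH:1]=[C:3]1c1ccc([N+](=O)[O-])cc1`. On the left stand two partners. In the first, C5 carries two methyl groups and is drawn with a double bond to S4. S4 bears a formal positive charge and is joined to O2, which bears a formal negative charge. In the second partner, C1 and C3 are joined by a triple bond. C1 is the terminal carbon and carries one hydrogen. C3 carries a benzene ring, and that ring has a nitro group para to the alkyne. As drawn, from left to right, this step is a 1,3-dipolar cycloaddition of a sulfine (a thiocarbonyl oxide) to an alkyne.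

Now compare the two sides. On the right the partners have become one ring of five atoms: C5, S4, O2, C1 and C3. Two bonds form, C5-C3 and O2-C1. C5-S4 drops to a single bond, and C3-C1 is drawn double on the right, where the left has it triple. The formal charges on S4 and O2 are gone from the drawing. C1 keeps its hydrogen, C5 keeps its two methyl groups, and C3 keeps the benzene ring with its nitro group.

The drawing leaves the rest open, so we need two conventions for the path. What follows is electronic energy at B3LYP-D3(BJ)/def2-SVP in the gas phase wherever nothing else is named, with each barrier counted from the complex of the two partners. For the bonds, the bond orders are of Wiberg's kind, in the IAO basis.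

Where on the path does the transition state lie? The transition state comes at 32% of the stretch of the path in which the bonds change, and judged by how far the bond changes have come, the transition state is early. How high does it stand? The climb comes out as a barrier of 19.0 kcal/mol in electronic energy above the complex of the two partners at B3LYP-D3(BJ)/def2-SVP in the gas phase. Beside it stands a barrier of 29.2 kcal/mol in electronic energy above the complex of the two partners at ωB97M-V/def2-TZVP//B3LYP-D3(BJ)/def2-SVP in the gas phase.

Do C5-C3 and O2-C1 change together, or one after the other? Along the path O2-C1 changes before C5-C3. Along the path the bonds change in one stage.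

To see the two new bonds take shape, look at the pair C5 and C3 and the pair O2 and C1. At 49% of the stretch of the path in which the bonds change the electronic energy at B3LYP-D3(BJ)/def2-SVP in the gas phase is 11.5 kcal/mol above the complex of the two partners, with C5-C3 at 2.48 Å (bond order 0.38), O2-C1 at 1.50 Å (0.86). Stay with the same two pairs of atoms. At 98% of that stretch the energy is -33.1 kcal/mol, with C5-C3 at 1.62 Å (bond order 0.92), O2-C1 at 1.37 Å (1.06). At 98% of that stretch the path is not yet at its end: the energy there lies 15.6 kcal/mol above the minimum at the product end of the path. The calculation gives a -48.7 kcal/mol reaction energy in electronic energy between the minima at the two ends of the path at B3LYP-D3(BJ)/def2-SVP in the gas phase. A basis as small as def2-SVP describes oxidised sulfur poorly. B3LYP-D3(BJ)/def2-SVP puts this step's reaction energy too low: on the same geometries ωB97M-V/def2-TZVP gives -39.5 kcal/mol.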